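A: Every bond stays in place in `[H]/N=C(/N)NC(=O)c1c[n:1][n:8](-[c:6]2[cH:4]ccc3nccc[c:7]32)[c:3]1[CH:2](C)C`, molecule A, and in `[H]/N=C(\N)NC(=O)c1c[n:10][n:12](-[c:16]2[c:9]3[cH:13]n[nH]c3cc[cH:14]2)[c:15]1[CH:17]1CC1`, molecule B, and start and end are drawn alike.

B: Each carries an acylguanidine on a pyrazole ring, and that pyrazole stays bonded to its aromatic partner throughout.

A: In each the step is a rotation about the bond linking two aromatic rings, by way of the flat form.

B: The moving part reads alike in both drawings: a pyrazole nitrogen, N8 or N12, bonded to a benzene ring carbon, C6 or C16.

A: The neural network potential OrbMol v2 produced the geometries and energies.

B: What sits beside the axis in each?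

A: Molecule A has a quinoline and an isopropyl group, whereas molecule B has an indazole and a cyclopropyl group. Of the four atoms beside the axis of molecule A, C3 bears a branched alkyl carbon, N1 is bare, C7 belongs to a fused ring and C4 bears a hydrogen. Of the four atoms beside the axis of molecule B, N10 is bare, C15 bears a branched alkyl carbon, C14 bears a hydrogen and C9 belongs to a fused ring.

B: What happens as each ring swings past the other?

A: In the flat form of molecule A C3 lines up with C4, and N1 with C7. The angle between the two ring planes of molecule A goes from about 90° in the form it leaves to 7° in the transition state and to about 85° in the form it reaches. The label H2 sits on the isopropyl carbon attached to the pyrazole, and H4 sits on the benzene ring. Where C3 of molecule A passes C4, H2···H4 closes to 1.67 Å at the transition state.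

B: At the saddle point C15 of molecule B faces C14 and N10 faces C9. The twist about N12-C16 of molecule B goes from about 45° in the form it leaves to 6° at the transition state and to about 50° in the form it reaches. The dihedral angle C15-N12-C16-C9 of molecule B is -172° at the saddle. The label H17 sits on the cyclopropyl carbon attached to the pyrazole, and H14 sits on the benzene ring. On the edge where C15 of molecule B faces C14, the closest contact at the transition state is H17···H14 at 2.18 Å. The label H13 sits on the indazole carbon beside a ring nitrogen. At the transition state, where N10 of molecule B meets C9, N10···H13 is down to 2.40 Å. N12-C16 of molecule B keeps the value 1.42 Å from start to end. At the saddle point the angle C15-N12-C16 of molecule B comes to 131°; it is 128° in the form it leaves and 128° in the form it reaches.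

A: And the energies?

B: The potential approximates ωB97M-V/def2-TZVPD. We take the quinoline compound first.

A: Counting starts at the starting form, with gas-phase electronic energy. The step crosses a saddle point 16.8 kcal/mol above the start for molecule A.

B: One starting conformer of each molecule was followed. End minus start of molecule A comes to 0.0 kcal/mol, and the two count as level.

A: The indazole compound needs a climb of 3.3 kcal/mol to the saddle point for molecule B. The second minimum of molecule B sits 1.3 kcal/mol above the first. The tally ends with 2.0 kcal/mol for the reverse step of molecule B.

B: From molecule B to molecule A the barrier goes up by 13.5 kcal/mol.

A: The imine hydrogen of the acylguanidine also points towards different neighbours in the two drawings. The molecules differ in more than the groups beside the axis.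

B: How far does this comparison reach?

A: One transition state was computed per molecule, and others may exist.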